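On the left of `CC/[CH:3]=[N+:8](/C)[CH2-:2].c1ccc([C:6]#[CH:5])nc1>>CC[C@@H:3]1[N:8](C)[CH2:2][C:6](c2ccccn2)=[CH:5]1`, an ethyl group and a hydrogen sit on C3, a methyl group sits on N8, two hydrogens sit on C2, a pyridine ring sits on C6, joined through the carbon next to its nitrogen, and a hydrogen sits on C5. As drawn, from left to right, this step is a 1,3-dipolar cycloaddition of an azomethine ylide to an alkyne. The ylide `[CH2-:2]/[N+:8](C)=[CH:3]\CC` is a chain of three atoms, C3, N8 and C2, with a double bond between C3 and N8, a formal positive charge on N8 and a formal negative charge on C2. The alkyne `[CH:5]#[C:6]c1ccccn1` is terminal, with its triple bond between C5 and C6. The product `CC[C@H:3]1[CH:5]=[C:6](c2ccccn2)[CH2:2][N:8]1C` is a neutral molecule built on a five-membered ring of one nitrogen and four carbons, running N8, C2, C6, C5, C3. Two new bonds close that ring: C3-C5 forms, and C2-C6 forms. No pair of bonded atoms comes apart. C3-N8 drops to a single bond, and C5-C6 is a double bond on the product side, the one double bond of the ring. Neither formal charge remains in the drawing. C3 has a defined configuration in the product, with four different neighbours: the ethyl group, a hydrogen, N8 and C5. A reaction energy is the difference between the separate, relaxed molecules of the two sides; the geometries come from B3LYP-D3(BJ)/def2-SVP and stay the same at both levels; all energies are electronic energies in the gas phase. From B3LYP-D3(BJ)/def2-SVP to B3LYP-D3(BJ)/def2-TZVP this step's reaction energy goes from -89.3 kcal/mol to -80.3 kcal/mol, a shift of +9.0 kcal/mol. Over 482 counted steps of this class, shifts run from +5.8 kcal/mol to +8.2 kcal/mol in eight cases of ten, with a median of +7.2 kcal/mol; this step, one of those counted, lies over that span. Given a further step of the class, add 7.2 kcal/mol to the value at B3LYP-D3(BJ)/def2-SVP, and the result estimates its reaction energy at B3LYP-D3(BJ)/def2-TZVP, give or take 1.4 kcal/mol, as far as that span reaches from the median; it is the shift's spread that the margin measures: how near either level comes to the true value is another matter. On this step: -89.3 kcal/mol plus 7.2 kcal/mol gives -82.1 kcal/mol; at B3LYP-D3(BJ)/def2-TZVP the calculation gives -80.3 kcal/mol, 1.8 kcal/mol away, outside the margin.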